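Which bonds change in the step `C/[C:5]([CH3:2])=[CH:7]/[CH:4]=[N:3]/CC#N>>C[C:5](=[CH2:2])/[CH:7]=[CH:4]\[NH:3]CC#N`, and what stands on its two sides? The reactant `CC(C)=C/C=N/CC#N` carries two methyl groups on C5, one of them the C2 methyl group that holds H2, and a cyanomethyl group on N3, the imine nitrogen, which bears no hydrogen. The step drawn here, read from left to right, is a [1,5] sigmatropic shift of hydrogen from a methyl group, cis to the imine carbon and facing the lone pair of nitrogen, to the nitrogen of a 1-azadiene, giving a dienamine. A chain of five atoms, C2, C5, C7, C4 and N3, links the carbon that gives up H2 to the nitrogen that takes it. H2-C2 breaks, and H2-N3 forms as a new bond. C2-C5 rises to a double bond, and C7-C4 rises to a double bond. C5-C7 drops to a single bond, and C4-N3 drops to a single bond. The product `[CH2:2]=[C:5](C)/[CH:7]=[CH:4]\[NH:3]CC#N` is a single molecule, a dienamine: C2 is a terminal methylene carbon, N3 is an amine nitrogen, and the C7-C4 double bond is drawn with C5 and N3 cis.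

Throughout this class one molecule becomes another; a single level serves throughout, B3LYP-D3(BJ)/def2-SVP in the gas phase, for geometries and harmonic frequencies too; each reaction energy is the difference between the reactant and the product, each at its lowest located minimum: what the product side has, less what the reactant side has; free energies are for ideal gases at 298.15 K, each species at 1 atm. This step's reaction energy: 4.4 kcal/mol in electronic energy, 6.1 kcal/mol in free energy; the correction is +1.7 kcal/mol. +1.2 kcal/mol is the entropy term by itself: with the count of molecules unchanged, translation carries over and rotation nearly so; beside the entropy term stands +0.5 kcal/mol of zero-point energy and thermal enthalpy. Whatever the class, over 14,077 computed steps in which one molecule becomes another, the largest with 26 non-hydrogen atoms, around a median of 0.0 kcal/mol, four in five of the corrections lie from -1.7 kcal/mol to +2.8 kcal/mol; for a step whose class is not counted, that gives: the electronic reaction energy as it stands, margin 2.8 kcal/mol. In this class by itself 71 steps are counted: a median correction of +1.2 kcal/mol, with four in five from +0.7 kcal/mol to +2.0 kcal/mol; this step lies inside that range. The class's rule gives a further step's reaction energy in free energy as its electronic reaction energy plus 1.2 kcal/mol, give or take 0.8 kcal/mol, as far as that range reaches from the median; the two margins come from how far the corrections scatter; the error of the level itself is in neither. This step by the coarser rule: 4.4 kcal/mol unchanged, against 6.1 kcal/mol from the calculation, a gap of 1.7 kcal/mol, inside that rule's margin of 2.8 kcal/mol. With the class's median instead, 4.4 kcal/mol plus 1.2 kcal/mol makes 5.6 kcal/mol, 0.5 kcal/mol away from the computed 6.1 kcal/mol, inside the class's margin of 0.8 kcal/mol; on this step the class's rule is the closer of the two.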